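`CC[C:9](C(=O)OC)=[N+:4]=[N-:6].C[C:3]#[C:2]Br`

Two bonds have to be made in this step: C9-C2 forms, and N6-C3 forms. No bond is drawn as broken. The partners are the diazo ester `CCC(=[N+]=[N-])C(=O)OC`, labelled `CC[C:9](C(=O)OC)=[N+:4]=[N-:6]`, and the bromoalkyne `CC#CBr`, labelled `C[C:3]#[C:2]Br`. In the diazo ester C9 carries an ethyl group and a methyl ester group and is joined to N4, which is joined in turn to the terminal N6. In the alkyne C2 bears the bromine and C3 the methyl group. The triple bond C2-C3 drops to a double bond, and the double bond C9-N4 drops to a single bond. The product `CC[C@@:9]1(C(=O)OC)[N:4]=[N:6][C:3](C)=[C:2]1Br` is a five-membered ring in which C9 has become a quaternary stereocentre next to the brominated C2. At the transition state the reacting atoms form a ring of five atoms, and the ester carbonyl group is s-trans to the reacting double bond C9-N4.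

How high does this saddle point lie above the two molecules? And does that height stay one number when the same geometries are evaluated in other ways? A convention has to be fixed at this point: what follows is electronic energy at ωB97M-V/def2-TZVP on geometries from B3LYP-D3(BJ)/def2-SVP in the gas phase wherever nothing else is named, with each barrier counted from the separated molecules. Under that convention the cycloaddition has a barrier of 17.5 kcal/mol in electronic energy above the separated molecules at ωB97M-V/def2-TZVP//B3LYP-D3(BJ)/def2-SVP in the gas phase.

What do the other functionals and basis sets give for the same structures? Side by side, with the saddle point and the minima on both sides kept as optimised at B3LYP-D3(BJ)/def2-SVP, the barrier in electronic energy above the separated molecules in the gas phase comes to 13.5 kcal/mol at B3LYP-D3(BJ)/def2-SVP, 13.7 kcal/mol at PBE0-D3(BJ)/def2-SVP, 16.2 kcal/mol at PBE0-D3(BJ)/def2-TZVP, 21.1 kcal/mol at ωB97X-D/def2-TZVP and 17.5 kcal/mol at ωB97M-V/def2-TZVP. Each value can also be read as a shift against the method that produced the geometries. For the change of functional alone, set against B3LYP-D3(BJ)/def2-SVP, PBE0-D3(BJ)/def2-SVP//B3LYP-D3(BJ)/def2-SVP moves the barrier, counted from the separated molecules, by 0.2 kcal/mol, which counts as about the same, both in electronic energy in the gas phase. With the triple-zeta basis, set against B3LYP-D3(BJ)/def2-SVP, PBE0-D3(BJ)/def2-TZVP//B3LYP-D3(BJ)/def2-SVP raises the barrier, counted from the separated molecules, by 2.7 kcal/mol, both in electronic energy in the gas phase. For the range-separated functional, set against B3LYP-D3(BJ)/def2-SVP, ωB97X-D/def2-TZVP//B3LYP-D3(BJ)/def2-SVP raises the barrier, counted from the separated molecules, by 7.6 kcal/mol, both in electronic energy in the gas phase.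

What does a continuum around the molecules do to the barrier? For acetonitrile in the conductor-like description, going from the gas phase to a conductor-like polarizable continuum model of acetonitrile at B3LYP-D3(BJ)/def2-SVP, in electronic energy, raises the barrier, counted from the separated molecules, by 1.4 kcal/mol. In the other description of that solvent, going from the gas phase to the SMD (solvation model based on density) continuum model of acetonitrile at B3LYP-D3(BJ)/def2-SVP, in electronic energy, moves the barrier, counted from the separated molecules, by 0.7 kcal/mol, which counts as about the same. Turning to toluene, going from the gas phase to a conductor-like polarizable continuum model of toluene at B3LYP-D3(BJ)/def2-SVP, in electronic energy, moves the barrier, counted from the separated molecules, by 0.8 kcal/mol, which counts as about the same. Finally, going from the gas phase to the SMD (solvation model based on density) continuum model of toluene at B3LYP-D3(BJ)/def2-SVP, in electronic energy, moves the barrier, counted from the separated molecules, by 0.6 kcal/mol, which counts as about the same.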